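The bonds that have to be made and broken go by the atom labels of the reaction as drawn: `[CH3:4][OH:3].C1CC([N:5]=[CH2:7])C1>>[CH2:4]=[O:3].C1CC([NH:5][CH3:7])C1`. The step drawn here, read from left to right, is an uncatalysed transfer of two hydrogens from an alcohol to an imine.

Two bonds form, H4-C7 and H3-N5, and two break, H4-C4 and O3-H3. The alcohol is methanol, `[CH3:4][OH:3]`, with a single carbon: C4 bears three hydrogens, one of them the named H4, and is joined to O3, which bears H3. The two hydrogens on C4 that carry no label stay where they are. The imine, `[CH2:7]=[N:5]C1CCC1`, has its double bond between C7 and N5. C7 is a methylene end: it bears two hydrogens and no further carbon. N5 bears no hydrogen, and its one single bond goes to a carbon of a cyclobutane, a ring of four carbons, and that ring carbon bears one hydrogen. The ring atoms carry no labels, and no ring bond stands among those that change.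

On the alcohol side, the two hydrogens to be moved stand on neighbouring atoms, C4 and O3, joined by a single bond. The two atoms that receive them, C7 and N5, are neighbours as well, joined by a double bond. H4 passes from carbon to carbon: H4-C4 breaks and H4-C7 forms. H3 passes from oxygen to nitrogen: O3-H3 breaks and H3-N5 forms. In the same step C4-O3 rises to a double bond and C7-N5 drops to a single bond. No bond forms between the heavy atoms of the two molecules.

New on the right are formaldehyde, `C=O`, and the secondary amine `[CH3:7][NH:5]C1CCC1`, in which N5 bears a hydrogen and C7 has become a methyl group.

Both barriers count from the separated molecules, at B3LYP-D3(BJ)/def2-SVP, with geometries and harmonic frequencies of that level, as ideal gases at 298.15 K and 1 atm each; in this class two molecules meet at the saddle point. A Gibbs free energy of activation adds to the electronic barrier the changes in zero-point energy, thermal enthalpy and, times minus the temperature, entropy. A correction of +10.6 kcal/mol leads from 17.7 kcal/mol in electronic energy to 28.3 kcal/mol in free energy. By itself the entropy term is +13.0 kcal/mol: two molecules that moved freely are one unit at the saddle point, and that motion is now vibration. 76 reactions counted for the class: a median correction of +10.6 kcal/mol, four in five between +10.0 kcal/mol and +12.3 kcal/mol; here it lies inside that range. Among these reactions a correction of +10.6 kcal/mol brought the electronic barrier to the one in free energy, within a margin of 1.7 kcal/mol, in at least four cases in five. 17.7 kcal/mol plus 10.6 kcal/mol makes 28.3 kcal/mol; computed: 28.3 kcal/mol; the gap, 0.0 kcal/mol, lies inside the margin. With the geometries unchanged, a better level, ωB97M-V/def2-TZVP, gives this step an electronic barrier of 29.3 kcal/mol.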